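`C[C:8]([CH3:1])=[CH:2][C-:5](C)[N+:10]#[C:3]c1cccc(C#N)c1`

Read the left-hand structure from the nitrile end. C3, the nitrile carbon, carries a benzene ring with a cyano group in the meta position and has no hydrogen of its own. Next to it stands N10, with a formal plus charge, and beyond N10 comes C5, with a formal minus charge and a methyl group. C5 is joined to C2, a vinyl carbon with one hydrogen, and C2 is double-bonded to C8, which bears two methyl groups; one of them is C1, with H1 among its hydrogens. The step as drawn is `C[C:8]([CH3:1])=[CH:2][C-:5](C)[N+:10]#[C:3]c1cccc(C#N)c1>>C[C:8](=[CH2:1])/[CH:2]=[C:5](C)\[N:10]=[CH:3]\c1cccc(C#N)c1`. The step drawn here, read from left to right, is a [1,6] shift of hydrogen from a methyl group, cis to the dipole on the far carbon of the vinyl group, to the nitrile carbon of a C-vinyl nitrile ylide, giving a 2-azatriene.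

The left-hand molecule is the vinyl nitrile ylide, with its plus and minus charges on neighbouring atoms and a triple bond between the nitrogen and the nitrile carbon. The right-hand molecule is a neutral open chain of six heavy atoms, C1, C8, C2, C5, N10 and C3, with double and single bonds alternating along it. One new bond appears: H1-C3 forms, and C3 now bears a hydrogen beside its ring. One bond is lost: H1-C1 breaks, with H1 passing from C1 to C3 and C1 left as a methylene end. C1-C8 rises to a double bond. C8-C2 drops to a single bond. C2-C5 rises to a double bond. The triple bond at N10 is drawn double on the right, and both formal charges are gone.

The comparison is of electronic energies in the gas phase; one set of geometries, optimised at B3LYP-D3(BJ)/def2-SVP, serves both levels; a reaction energy is the difference between the reactant and the product, each at its lowest located minimum. This step's reaction energy reads -25.2 kcal/mol at B3LYP-D3(BJ)/def2-SVP and -26.6 kcal/mol at ωB97M-V/def2-TZVP: a shift of -1.4 kcal/mol. Among the 166 steps counted for this class, the same change of level shifts the reaction energy by -4.0 kcal/mol in the median, by -5.5 kcal/mol to -2.6 kcal/mol in eight of ten; this step, one of those counted, lies over that span. On a further step of the class, take 4.0 kcal/mol off the value at B3LYP-D3(BJ)/def2-SVP, and the result estimates that step's reaction energy at ωB97M-V/def2-TZVP, allowing 1.5 kcal/mol, as far as that span reaches from the median; it is the shift's spread that the margin measures: how near either level comes to the true value is another matter. On this step: -25.2 kcal/mol less 4.0 kcal/mol gives -29.2 kcal/mol; the value computed at ωB97M-V/def2-TZVP is -26.6 kcal/mol, 2.6 kcal/mol away, outside the margin; taken over unchanged, the value at B3LYP-D3(BJ)/def2-SVP would lie 1.4 kcal/mol from the one at ωB97M-V/def2-TZVP: closer than the rule's estimate.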